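`CC(C)(C)O[C@:4]1(C)[CH:2]=[CH:6][CH2:5]1>>CC(C)(C)O/[C:4](C)=[CH:2]/[CH:6]=[CH2:5]`

`CC(C)(C)[C@:4]1(C)[CH:2]=[CH:6][CH2:5]1>>CC(C)(C)/[C:4](C)=[CH:2]/[CH:6]=[CH2:5]`

One class holds both reactions shown: taken from left to right as drawn, either one is an electrocyclic ring opening of a cyclobutene.

The single change between the two structures is the group on C4: the tert-butoxy member carries a tert-butoxy group there, and the tert-butyl member a tert-butyl group. On the left-hand side of each reaction stands a cyclobutene, a four-membered ring of C4, C2, C6 and C5, with a methyl group on C4 beside the varied group and a methylene carbon at C5. On the right-hand side stands an open-chain diene with C5 as its methylene end. The bond changes are the same for both members. C4-C5 breaks, and the ring is lost with it. C4-C2 rises to a double bond, C6-C5 rises to a double bond, and C2-C6 drops to a single bond. The varied group is joined to C4 through its oxygen atom in the tert-butoxy member and through its central carbon atom in the tert-butyl member. On each side of both reactions, it therefore sits directly on an atom whose bonds change. On the left-hand side, C2 and C5 are the neighbours of C4, and C6 lies across the ring. On the right-hand side, C2 is its neighbour, with C6 and C5 further along the chain.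

Lower means further towards the negative; at 1.0 kcal/mol or less apart, two reaction energies are too close to call; one definition serves both members: right-hand side less left-hand side, taken between the reactant and the product, each at its lowest located minimum; the four reaction energies are electronic energies, computed at B3LYP-D3(BJ)/def2-SVP; structures are not part of the comparison: reactants and products are the gas-phase ones in both media.

In the gas phase, -17.7 kcal/mol is computed as the reaction energy of the tert-butoxy member, -13.5 kcal/mol as that of the tert-butyl member: a difference of 4.2 kcal/mol, and the tert-butoxy member lies lower.

The tert-butoxy member's reaction energy in a conductor-like polarizable continuum model of toluene amounts to -18.3 kcal/mol, the tert-butyl member's to -14.0 kcal/mol; the tert-butoxy member's reaction energy is the lower of the two, by 4.3 kcal/mol.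

The difference, the tert-butyl member's reaction energy less the tert-butoxy member's, is what a formal exchange would cost or give: the tert-butyl member's reaction forwards together with the tert-butoxy member's backwards.

The step from the gas phase to the conductor-like model of toluene changes the reaction energy of the tert-butoxy member by -0.6 kcal/mol and that of the tert-butyl member by -0.5 kcal/mol; the difference was +4.2 kcal/mol and becomes +4.3 kcal/mol: a change of 0.1 kcal/mol.

Within the class (177 counted pairs from 120 reactions), this change of medium shifts a reaction energy by 0.4 kcal/mol and the difference within a pair by 0.2 kcal/mol, median sizes; in eight pairs out of ten the difference changes by at most 0.4 kcal/mol; 114 pairs can be ranked in the gas phase, and in the conductor-like model of toluene the ranking is unchanged in 108, reversed in none and lost, as too close, in 6; this pair is part of that count.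

Given a further pair from this class, take the difference in the conductor-like model of toluene to be its value in the gas phase: within 0.4 kcal/mol of that value eight times out of ten; of the 114 ranked pairs the ranking survives in 108; the 0.2 kcal/mol of a difference compares with 0.4 kcal/mol for a reaction energy on its own: at least double; whether the continuum model is right in itself, these counts do not say.

In this pair the difference changes by 0.1 kcal/mol, within the rule's 0.4 kcal/mol; the tert-butoxy member stays the lower member, in the gas phase and in the conductor-like model of toluene.

How often such an estimate holds was counted on some computed cases of the class; for further cases it may hold less often.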